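The question is what happens, bond by bond and along the energy path, in the step `C[C:3]1(C)[CH:4]=[CH:8][C:1](c2ccccc2Cl)=[CH:5][S:6]1>>C[C:3](C)=[CH:4]/[CH:8]=[C:1](/c1ccccc1Cl)[CH:5]=[S:6]`, read from left to right.

One bond has to break, S6-C3, and none has to be made. The drawn structures also change bond type elsewhere: S6-C5 rises to a double bond, C3-C4 rises to a double bond and C8-C1 rises to a double bond, while C4-C8 drops to a single bond and C1-C5 drops to a single bond.

The reactant, `C[C:3]1(C)[CH:4]=[CH:8][C:1](c2ccccc2Cl)=[CH:5][S:6]1`, is a six-membered ring with one sulfur atom. Going round it, the ring atoms are S6, C3, C4, C8, C1 and C5, and C5 is bonded back to S6. C3 is the saturated ring carbon and carries two methyl groups, and C1 carries the ortho-chlorophenyl group. The double bonds of the ring are C4-C8 and C1-C5. In the product, `C[C:3](C)=[CH:4]/[CH:8]=[C:1](\[CH:5]=[S:6])c1ccccc1Cl`, the same atoms form an open chain running from C3 through C4, C8, C1 and C5 to S6; the methyl groups are still on C3, the ortho-chlorophenyl group is still on C1, and S6 is now the terminal atom, doubly bonded to C5.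

The step drawn here, read from left to right, is a six-electron ring opening of a 2H-thiopyran, in which the bond from sulfur to the saturated ring carbon breaks, to an open-chain thiocarbonyl compound with a cis middle double bond.

Two conventions apply to the numbers along the way. For the energies, the level here is B3LYP-D3(BJ)/def2-SVP in the gas phase and the kind of energy electronic energy, save where another is named; a barrier is measured from the minimum at the reactant end of the path. For the bonds, the bond orders are of Wiberg's kind, in the IAO basis.

The bond to watch along the path is S6-C3, the one bond that breaks. 3% into the stretch of the path in which the bonds change, the electronic energy at B3LYP-D3(BJ)/def2-SVP in the gas phase stands at 5.4 kcal/mol above the minimum at the reactant end of the path; S6-C3 is 2.02 Å long (bond order 0.89).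

At what point of the stretch is S6-C3 half changed? S6-C3 is half changed at 53% of the stretch of the path in which the bonds change.

Where does the transition state lie? The transition state is reached at 74% of that stretch.

How far has S6-C3 come in bond order at the transition state? At the transition state the breaking bond stands at 77% of its change in bond order; under 40% counts as early and over 60% as late, so it is late; the per cent of the stretch measures something else, the place on the way.

The path has a single stage.

How high is the transition state? The climb comes out as a barrier of 23.7 kcal/mol above the minimum at the reactant end of the path, in electronic energy at B3LYP-D3(BJ)/def2-SVP in the gas phase. Right beside it stands a barrier of 32.0 kcal/mol above the minimum at the reactant end of the path, in electronic energy at ωB97M-V/def2-TZVP//B3LYP-D3(BJ)/def2-SVP in the gas phase.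

S6-C3 is the bond to read once more. 75% into the stretch of the path in which the bonds change, the electronic energy at B3LYP-D3(BJ)/def2-SVP in the gas phase stands at 23.7 kcal/mol above the minimum at the reactant end of the path; S6-C3 is 2.70 Å long (bond order 0.24).

At 75% of that stretch the path is not yet at its end: the energy there lies 4.1 kcal/mol above the minimum at the product end of the path. The calculation gives a 19.6 kcal/mol reaction energy between the minima at the two ends of the path, in electronic energy at B3LYP-D3(BJ)/def2-SVP in the gas phase.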